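`C/[N:8]=[CH:7]/[CH-:3][N+:2]#[C:9]C1CCC1`

A methyl group sits on N8, and N8 is joined by a double bond to C7, which carries one hydrogen. A cyclobutyl ring sits on C9, and C9 is joined by a triple bond to N2. The chain runs from N8 over C7, C3 and N2 to C9. C3 carries one hydrogen and the formal negative charge, N2 the formal positive charge. Neither N8 nor C9 carries a hydrogen.

The step as drawn is `C/[N:8]=[CH:7]/[CH-:3][N+:2]#[C:9]C1CCC1>>C[n:8]1[cH:7][cH:3][n:2][c:9]1C1CCC1`.

The step drawn here, read from left to right, is a ring closure of a C-imidoyl nitrile ylide to an imidazole.

Which atoms must come together? N8 stands at one end of the chain and C9 at the other. One bond forms, C9-N8, and it joins those two ends. The product holds a five-membered ring of N2, C3, C7, N8 and C9. The methyl group stays on N8, the cyclobutyl ring stays on C9, and the drawing of the product has no formal charges.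

The saddle point and the minima on both sides were optimised at B3LYP-D3(BJ)/def2-SVP, and every other level is a single point on those structures. Two questions stand open. What does going to another level do to the barrier of this closure? And how high is that barrier at each level? Unless something else is named, barriers are counted from the reactant at its lowest located minimum and given in electronic energy, in the gas phase, at B3LYP-D3(BJ)/def2-SVP.

Take the dispersion term of the geometry's own level to begin with. What does it do to the barrier? At B3LYP-D3(BJ)/def2-SVP, in electronic energy, the D3(BJ) dispersion term lowers the barrier, counted from the reactant at its lowest located minimum, by 1.2 kcal/mol.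

Two further levels remain. What does the move to the first of them do? From B3LYP-D3(BJ)/def2-SVP to ωB97M-V/def2-TZVP//B3LYP-D3(BJ)/def2-SVP the barrier, counted from the reactant at its lowest located minimum, falls by 1.1 kcal/mol; both barriers are in electronic energy in the gas phase.

And the move to the second? From B3LYP-D3(BJ)/def2-SVP to ωB97X-D/6-311+G(d,p)//B3LYP-D3(BJ)/def2-SVP the barrier, counted from the reactant at its lowest located minimum, moves by 0.6 kcal/mol: the two values count as about the same; both barriers are in electronic energy in the gas phase.

With the shifts told, the second question comes up: what are the barriers themselves? For this ring closure, with the saddle point and the minima on both sides kept as optimised at B3LYP-D3(BJ)/def2-SVP, the barrier in electronic energy above the reactant at its lowest located minimum in the gas phase comes to 2.1 kcal/mol at B3LYP-D3(BJ)/def2-SVP, 3.3 kcal/mol at B3LYP/def2-SVP, 1.0 kcal/mol at ωB97M-V/def2-TZVP and 1.5 kcal/mol at ωB97X-D/6-311+G(d,p).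

Now the other end of the path. What separates the open chain from the ring in energy? The closure comes with a -58.0 kcal/mol reaction energy in electronic energy between the reactant and the product, each at its lowest located minimum at B3LYP-D3(BJ)/def2-SVP in the gas phase. The same pair of structures carries a -56.5 kcal/mol reaction energy in electronic energy between the reactant and the product, each at its lowest located minimum at B3LYP/def2-SVP//B3LYP-D3(BJ)/def2-SVP in the gas phase. Next stands a -65.6 kcal/mol reaction energy in electronic energy between the reactant and the product, each at its lowest located minimum at ωB97M-V/def2-TZVP//B3LYP-D3(BJ)/def2-SVP in the gas phase. Beside it the calculation places a -64.7 kcal/mol reaction energy in electronic energy between the reactant and the product, each at its lowest located minimum at ωB97X-D/6-311+G(d,p)//B3LYP-D3(BJ)/def2-SVP in the gas phase.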